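`CCC[C:5]1=[CH:6][C:7](=[O:9])[C:8](=[O:2])[O:1]1>>CCC[C:5]([CH:6]=[C:7]=[O:9])=[O:1].[C-:8]#[O+:2]`

`FC(F)[C:5]1=[CH:6][C:7](=[O:9])[C:8](=[O:2])[O:1]1>>FC(F)[C:5]([CH:6]=[C:7]=[O:9])=[O:1].[C-:8]#[O+:2]`

Read from left to right, both reactions drawn here are of one class: each is a loss of carbon monoxide from a furan-2,3-dione to an alpha-oxoketene.

The two structures differ at one spot: the group on C5 is propyl in the propyl member and difluoromethyl in the difluoromethyl member. Everything else in the drawings is identical, and one account serves for both reactions. Each starting molecule is a five-membered ring with one oxygen in it. Going round the ring: O1, C5, C6, C7, C8, and back to O1. C5 and C6 share a double bond, C7 carries O9 as a ketone carbonyl, and C8 carries O2 as a carbonyl bonded to O1. Two bonds break, O1-C8 and C8-C7, and no bond forms. That opens the ring and frees C8 with O2 as carbon monoxide, the product common to both members. In the remaining chain, O1-C5 rises to a double bond, C6-C5 drops to a single bond, and C7-C6 rises to a double bond; in the carbon monoxide, C8-O2 rises to a triple bond. The changed group stays on C5. This atom keeps its three neighbours and has no bond broken, and it sits next to O1, which loses its bond to C8. The other product is an open chain: the group, then the C5 ketone, then C6, then C7 with O9 as the ketene end.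

The kind of energy and the level stay the same throughout: electronic energy, at B3LYP-D3(BJ)/def2-SVP; one set of geometries, from the gas phase, serves both media; both members' barriers are counted from the reactant at its lowest located minimum; two barriers that lie 1.0 kcal/mol or less apart count as too close to call.

In the gas phase the calculation gives 27.4 kcal/mol for the propyl member and 23.9 kcal/mol for the difluoromethyl member; between the two lies a gap of 3.5 kcal/mol, the difluoromethyl member being the lower.

In a conductor-like polarizable continuum model of acetonitrile the barrier is 31.0 kcal/mol for the propyl member and 26.8 kcal/mol for the difluoromethyl member; the gap is 4.2 kcal/mol, and the lower barrier is the difluoromethyl member's.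

The barriers move by +3.6 kcal/mol for the propyl member and by +2.9 kcal/mol for the difluoromethyl member between the gas phase and the conductor-like model of acetonitrile; the difluoromethyl member's barrier less the propyl member's makes a gap of -3.5 kcal/mol before the change and of -4.2 kcal/mol after, a move of 0.7 kcal/mol.

Over 345 counted pairs, made of 238 reactions of this class, a gap moves by 0.4 kcal/mol in the median where a barrier moves by 3.0 kcal/mol (sizes alone), and by 0.9 kcal/mol or less in eight pairs of ten; 196 of the pairs have a gap that is called in the gas phase: in the conductor-like model of acetonitrile the order is kept in 183 of these, turned round in none and too close to call in 13; this pair is one of those counted.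

Turning to a further pair of the class, the gap in the conductor-like model of acetonitrile is estimated as the gap in the gas phase, plus or minus 0.9 kcal/mol in eight cases of ten; a single barrier is another matter: its median move, 3.0 kcal/mol, is at least twice the gap's, 0.4 kcal/mol; the 0.9 kcal/mol comes from the spread of the gaps' moves and says nothing of the error of the continuum model.

With 0.7 kcal/mol, the move of this pair's gap lies within the allowance of 0.9 kcal/mol; the difluoromethyl member has the lower barrier in the gas phase and in the conductor-like model of acetonitrile alike: the order holds.

How often such an estimate holds was counted on some computed cases of the class; for further cases it may hold less often.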